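`FC(F)(F)[C:8]#[N+:5][S-:3].CC(=O)[C:2]#[CH:1]`

A trifluoromethyl group sits directly on C8 of `FC(F)(F)[C:8]#[N+:5][S-:3]`, and an acetyl group sits directly on C2 of `CC(=O)[C:2]#[CH:1]`, whose other alkyne carbon, C1, carries a hydrogen atom. The reaction as drawn is `FC(F)(F)[C:8]#[N+:5][S-:3].CC(=O)[C:2]#[CH:1]>>CC(=O)[c:2]1[s:3][n:5][c:8](C(F)(F)F)[cH:1]1`. The step drawn here, read from left to right, is a 1,3-dipolar cycloaddition of a nitrile sulfide to an alkyne. The nitrile sulfide is a chain of three atoms, C8, N5 and S3: carbon C8 is triply bonded to nitrogen N5, and sulfur S3 is attached to N5 at the far end of the chain. The formal positive charge stands on N5 and the formal negative charge on S3. C8 and S3 are the two ends of the chain, and both take up a new bond. The alkyne brings its two carbons, joined by the triple bond C1-C2. The carbonyl carbon of the acetyl group is attached to C2, and the carbonyl oxygen and the methyl group of that substituent stand outside the reacting atoms. Two bonds form: C8-C1 joins the carbon bearing the trifluoromethyl group to the carbon bearing hydrogen, and S3-C2 joins sulfur to the carbon bearing the acetyl group. In a Kekulé drawing of the product, C8-N5 drops to a double bond, and C1-C2 drops to a double bond as well. The product `CC(=O)[c:2]1[cH:1][c:8](C(F)(F)F)[n:5][s:3]1` is a neutral isothiazole, and what is new in it is a five-membered ring that holds sulfur and nitrogen side by side, with S3 now bound to C2 and the formal charges gone. The geometries come from B3LYP-D3(BJ)/def2-SVP; the barriers, electronic energies in the gas phase, count from the complex of the two partners. Counted from the separated molecules this step's barrier at B3LYP-D3(BJ)/def2-SVP is 0.4 kcal/mol: the two first bind to a complex 7.4 kcal/mol below them, and it is from that complex that the climb to the saddle point starts; so the barriers here count from it. One caution: in a basis of this size each partner borrows the other's basis functions once the two are close, which lowers the complex and the transition state by a few kcal/mol against the separated molecules (basis-set superposition). This step's barrier is 7.8 kcal/mol at B3LYP-D3(BJ)/def2-SVP and 8.2 kcal/mol at B3LYP-D3(BJ)/def2-TZVP: it moves by +0.4 kcal/mol. Over 363 steps of the class, computed alike, that change has a median of +0.5 kcal/mol; its middle eight tenths run from -0.4 kcal/mol to +1.0 kcal/mol: this step lies inside that span. A small median move, +0.5 kcal/mol: what counts on a next step of this class computed alike is the allowance, 0.9 kcal/mol around the barrier at B3LYP-D3(BJ)/def2-SVP with the median added: it held in eight of ten or more of these steps. This step's own sum, 8.3 kcal/mol, misses its barrier at B3LYP-D3(BJ)/def2-TZVP by 0.1 kcal/mol: within the allowance; taken as it is, the barrier at B3LYP-D3(BJ)/def2-SVP misses that at B3LYP-D3(BJ)/def2-TZVP by 0.4 kcal/mol; this step is one of the 363 steps counted.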